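Look at what is drawn: `FC(F)(F)[C:1]([CH:3]=[CH2:4])=[CH2:5].CN(C)C(=O)C[CH:6]=[O:7]>>CN(C)C(=O)C[C@H:6]1[CH2:4][CH:3]=[C:1](C(F)(F)F)[CH2:5][O:7]1`. The diene `FC(F)(F)[C:1]([CH:3]=[CH2:4])=[CH2:5]` has a trifluoromethyl group on C1, and its two ends are the methylene carbons C4 and C5. The aldehyde `CN(C)C(=O)C[CH:6]=[O:7]` has C6 as its carbonyl carbon and O7 as its oxygen. A methylene stands on C6, and on that methylene sits the dimethylcarbamoyl group. The pentafluorophenyl member uses the same diene with `Fc1c(F)c(F)c(C[CH:6]=[O:7])c(F)c1F`, where a pentafluorophenyl group sits on that methylene instead. The one change lies beyond the methylene beside C6, on an atom that takes no part in the bond changes.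

In both members C4-C6 and C5-O7 form, so a six-membered ring closes. C6-O7, C4-C3 and C1-C5 each drop to a single bond, and C3-C1 rises to a double bond.

In the forecaster's view the pentafluorophenyl group would draw electron density strongly through the methylene and make C6 a better acceptor for the diene end. A further attraction was expected from the flat ring lying near the diene, and that attraction would show directly in a barrier counted from the separated molecules. The dimethylcarbamoyl group was thought to pull less strongly, with its nitrogen giving into the amide carbonyl. Its small polar surface should offer little contact to the diene. The forecaster concluded that the pentafluorophenyl member would have the lower barrier, and it guessed a figure for the gap.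

What follows is electronic energy at ωB97M-V/def2-TZVP on geometries from B3LYP-D3(BJ)/def2-SVP in the gas phase, with each barrier counted from the separated molecules, wherever nothing else is named. The blind forecast that the pentafluorophenyl member would have the lower barrier does not hold: the barrier in electronic energy above the separated molecules at ωB97M-V/def2-TZVP//B3LYP-D3(BJ)/def2-SVP in the gas phase for the pentafluorophenyl member, 25.2 kcal/mol, is higher than that for the dimethylcarbamoyl member, 21.5 kcal/mol. The barrier in electronic energy above the separated molecules at ωB97M-V/def2-TZVP//B3LYP-D3(BJ)/def2-SVP in the gas phase of the pentafluorophenyl member lies 3.7 kcal/mol above that of the dimethylcarbamoyl member. As for the size of that gap, the blind forecast of 1.5 kcal/mol for the gap by which the pentafluorophenyl member would lie below the other, both barriers taken in electronic energy above the separated molecules at ωB97M-V/def2-TZVP//B3LYP-D3(BJ)/def2-SVP in the gas phase, came out 5.2 kcal/mol too large.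

Now the transition states. In each member the reacting atoms stand in a ring of six atoms, exo. The changed group sits on the methylene beside C6. The bond to ask about is C4-C6, then C5-O7. The bond orders are of Wiberg's kind, in the IAO basis, at B3LYP-D3(BJ)/def2-SVP. The two members are about the same in the mean share of their change in bond order that the two forming bonds have made, the share of its change in bond order that C4-C6 has made, the share of its change in bond order that C5-O7 has made and the synchronicity, all at the transition state. The transition state is central in both members.

The step ends at the ring products `CN(C)C(=O)C[C@H]1CC=C(C(F)(F)F)CO1` and `Fc1c(F)c(F)c(C[C@@H]2CC=C(C(F)(F)F)CO2)c(F)c1F`. The reaction energy in electronic energy between the separate, relaxed molecules of the two sides at ωB97M-V/def2-TZVP//B3LYP-D3(BJ)/def2-SVP in the gas phase for the dimethylcarbamoyl member, -31.7 kcal/mol, and that for the pentafluorophenyl member, -31.3 kcal/mol, are about the same.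

One comparison remains, from the method behind the geometries. The barrier in electronic energy above the separated molecules at B3LYP-D3(BJ)/def2-SVP in the gas phase for the pentafluorophenyl member, 20.1 kcal/mol, is higher than that for the dimethylcarbamoyl member, 15.3 kcal/mol.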